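Look at the drawing with me and ask which groups sit on the reacting atoms: `C[Si](C)(C)C/[CH:4]=[CH:1]/[CH2:8][N:3]=[N+:6]=[N-:9]>>C[Si](C)(C)C[C@@H:4]([CH:1]=[CH2:8])[N:9]=[N+:6]=[N-:3]`. As drawn, from left to right, this step is a [3,3]-sigmatropic shift of an allylic azide (Winstein rearrangement). What do you see on the left? You see a chain with an azide at one end and a trimethylsilylmethyl group at the other. C8 is a methylene carbon that carries the azide through N3, and it is joined to C1. C1 and C4 share the double bond, each with one hydrogen, and C4 bears the trimethylsilylmethyl group. In the azide, N3 is the carbon-bound nitrogen, N6 the central one with the formal plus charge, and N9 the terminal one with the formal minus charge. And on the right? You have an isomer, again an allylic azide. C4 now has four different partners: a hydrogen, the trimethylsilylmethyl group, the vinyl group made of C1 and C8, and the azide, and it is drawn as a stereocentre. Which bonds are new, and which are gone? N9-C4 forms and N3-C8 breaks. C1-C4 drops to a single bond, and C8-C1 rises to a double bond. Inside the azide the roles are swapped: on the right, N9 is the carbon-bound nitrogen and N3 the terminal one, with the formal minus charge.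

One set of geometries, optimised at B3LYP-D3(BJ)/def2-SVP, serves both levels; the comparison is of electronic energies in the gas phase; a reaction energy is the difference between the reactant and the product, each at its lowest located minimum. This step's reaction energy is 2.2 kcal/mol at M06-2X/def2-TZVP and 1.9 kcal/mol at ωB97M-V/def2-TZVP, a shift of -0.3 kcal/mol. Within the class, over 108 counted steps, the shift has a median of -0.7 kcal/mol, eight of ten from -1.0 kcal/mol to -0.1 kcal/mol; among those counted, this step lies inside that span. With a further step of this class in hand, the estimate of the reaction energy at ωB97M-V/def2-TZVP is the value at M06-2X/def2-TZVP less 0.7 kcal/mol, with a margin of 0.6 kcal/mol, that span's farthest reach from its median; the margin is on the shift between the two levels alone, not on how accurate either level is. This step by the rule: 2.2 kcal/mol less 0.7 kcal/mol comes to 1.5 kcal/mol; the value computed at ωB97M-V/def2-TZVP is 1.9 kcal/mol, 0.4 kcal/mol away, inside the margin.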